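In `C[C:9]1([CH:8]=[CH2:3])N[C:6]1(N)[CH2:2]N>>C/[C:9](N/[C:6](N)=[CH:2]\N)=[CH:8]/[CH3:3]`, the bond to be made is C3-H2, and the bonds to be broken are C2-H2 and C6-C9. The steps classed with this one are steps that start from one molecule, taken from two public data sets and computed anew; they share one pattern of bonds with it: a carbon-hydrogen bond forms, a carbon-carbon bond breaks, a carbon-hydrogen bond breaks, two carbon-carbon single bonds become double bonds and a carbon-carbon double bond becomes a single bond. The class takes in which changing bonds share an atom and leaves out all else in a structure; in size the members go up to 10 non-hydrogen atoms. The reactant `[CH2:3]=[CH:8][C:9]1(C)N[C:6]1(N)[CH2:2]N` is built on a three-membered ring of C6, C9 and a nitrogen that carries one hydrogen. C9 bears a methyl group and a vinyl group, whose inner carbon is C8 and whose terminal methylene carbon is C3. C6 bears an amino group and the side-chain carbon C2, which holds another amino group, one further hydrogen and H2. C6-C9 is the ring bond between the two substituted carbons, and its loss opens the ring. H2 passes from C2 to C3, the two ends of the carbon chain C2, C6, C9, C8, C3. At the saddle point the reacting atoms form a ring of six atoms, made up of these five carbons and H2. The product `[CH3:3]/[CH:8]=[C:9](/C)N/[C:6](N)=[CH:2]\N` is open-chained: C6-C2 rises to a double bond, C9-C8 rises to a double bond, C3-C8 drops to a single bond, and C3 is now a methyl carbon. The nitrogen of the former ring links the two new double bonds. The two barriers are taken from the minimum at the reactant end of the path; one level serves throughout, B3LYP-D3(BJ)/def2-SVP in the gas phase, for geometries and harmonic frequencies too; in this class one molecule passes through the saddle point. The zero-point energy is the vibrational energy left at absolute zero; the saddle point's share less the starting point's is added to the electronic barrier. This step's barrier: 27.8 kcal/mol in electronic energy, 24.5 kcal/mol with zero-point energy; the correction is -3.3 kcal/mol. Over 41 counted steps of the class: a median correction of -4.3 kcal/mol, -5.2 kcal/mol to -3.6 kcal/mol for four in five; this step's correction lies over that range. The rule to carry over: electronic barrier less 4.3 kcal/mol gives the barrier with zero-point energy, within 0.9 kcal/mol for at least four in five counted steps. The rule's answer for this step is 23.5 kcal/mol, the calculated barrier 24.5 kcal/mol; they part by 1.0 kcal/mol: outside the margin. On the same geometries the more reliable ωB97M-V/def2-TZVP gives this step an electronic barrier of 39.1 kcal/mol.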